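`FC(F)(F)O/[CH:2]=[CH:3]/[O:4][CH2:1][CH:8]=[CH2:5]`

One new bond has to be made and one old bond has to be broken: C2-C5 forms and O4-C1 breaks. The whole change is written `FC(F)(F)O/[CH:2]=[CH:3]/[O:4][CH2:1][CH:8]=[CH2:5]>>FC(F)(F)O[C@H:2]([CH2:5][CH:8]=[CH2:1])[CH:3]=[O:4]`.

The starting material is `FC(F)(F)O/[CH:2]=[CH:3]/[O:4][CH2:1][CH:8]=[CH2:5]`, an open chain with no ring and no stereocentre. Start at the fluorinated end. A trifluoromethoxy group sits on C2, which also carries one hydrogen. C2 is double-bonded to C3, and C3 carries one hydrogen and O4. The trifluoromethoxy group and O4 are drawn trans across that double bond. On the far side of O4 comes a three-carbon piece: C1 is a methylene, C8 carries one hydrogen, and C5 is the methylene end of the second double bond, the one between C8 and C5.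

The two double bonds shift in the same step. C3-O4 rises to a double bond and C1-C8 rises to a double bond, while C2-C3 drops to a single bond and C8-C5 drops to a single bond. C2, C3, O4, C1, C8 and C5 make up the ring of six reacting atoms at the transition state, and that ring is a chair.

The product is `FC(F)(F)O[C@H:2]([CH2:5][CH:8]=[CH2:1])[CH:3]=[O:4]`, again an open chain. O4 ends up as the aldehyde oxygen, and C3, with its hydrogen, is the aldehyde carbon. The trifluoromethoxy group stays on C2, which is now a stereocentre drawn with one defined configuration. It carries that group, its hydrogen, the aldehyde carbon C3 and the methylene C5. The three-carbon piece has turned end for end: C5 is now the methylene attached to the chain, and C1 is now the methylene end of the double bond to C8.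

A card of this reaction's class is counted over 53 reactions that we have computed ourselves, each with a path that joins its two ends; each is, as drawn, a Claisen-type [3,3]-sigmatropic rearrangement of an allyl vinyl or allyl aryl ether, sulfide or amine; all of them are computed here along the path that passes through a chair-shaped saddle point, start from a 1-substituted allyl vinyl ether, and vary in the (E) group on the end carbon of the vinyl part. Energies are electronic energies at ωB97M-V/def2-TZVP//B3LYP-D3(BJ)/def2-SVP in the gas phase; a barrier counts from the minimum at the reactant end of the path. The card's median barrier is 30.5 kcal/mol, and eight of ten of its barriers lie between 28.3 kcal/mol and 32.2 kcal/mol. Tried on its own members, each left out in turn, the median of the others misses the calculated barrier by 1.0 kcal/mol on the mean; 79% of these estimates lie within two kcal/mol. This reaction's own estimate, made without it, is 30.5 kcal/mol. Calculated, the barrier is 30.7 kcal/mol. Among the card's barriers this one lies inside the span that holds eight of ten. The estimate missed by 0.2 kcal/mol, too low; that is smaller than the card's mean error of 1.0 kcal/mol. At the saddle point, C2-C5: between 2.35 Å and 2.40 Å in eight of ten of the card's reactions, 2.37 Å by the card's estimate, 2.35 Å in the calculation; O4-C1: between 1.92 Å and 1.98 Å in eight of ten of the card's reactions, 1.95 Å by the card's estimate, 1.95 Å in the calculation. By how far its bonds have changed, this is a central transition state.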